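Notes to self on `C/[C:8](N)=[CH:9]/C[CH:2]=[O:1]>>C[C@:8]1(N)[O:1][C@H:2]2C[C@H:9]21`. Start with what sits where in `C/[C:8](N)=[CH:9]/C[CH:2]=[O:1]`. C8 is an alkene carbon that carries a methyl group and an amino group. C9, its partner in the double bond, carries one hydrogen and is joined to a methylene group. That methylene links on to C2, the aldehyde carbon, which is double-bonded to O1. So the alkene and the carbonyl group are held in the same chain, with a single carbon between C9 and C2.

Now the product, `C[C@:8]1(N)[O:1][C@H:2]2C[C@H:9]21`. C2-C9 forms, and with the methylene bridge already in place this closes a three-membered carbon ring. C8-O1 forms as well, which gives a four-membered ring holding O1, C2, C9 and C8. C8-C9 drops to a single bond, and C2-O1 drops to a single bond. The two rings share the C2-C9 edge. C8 keeps its methyl and amino groups and now also bears O1. At the saddle point the reacting atoms form a ring of four atoms: O1, C2, C9, C8.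

Questions I want answered. How high is the barrier for closing both bonds in the same step? How much does that number move when the energy is re-evaluated at other levels on the same set of optimised structures? And what does the dispersion term alone do to it?

Convention for everything that comes next: barriers are counted from the minimum at the reactant end of the path; unless something else is named they are given in electronic energy, in the gas phase, at B3LYP-D3(BJ)/def2-SVP.

Barriers, going through the levels by name, the calculation gives this result: on the geometries optimised at B3LYP-D3(BJ)/def2-SVP, the saddle point's and those of the minima on both sides, the barrier in electronic energy above the minimum at the reactant end of the path in the gas phase comes to 56.4 kcal/mol at B3LYP-D3(BJ)/def2-SVP, 56.6 kcal/mol at B3LYP/def2-SVP, 55.3 kcal/mol at M06-2X/def2-TZVP and 54.7 kcal/mol at ωB97M-V/def2-TZVP.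

Reaction energies get their own paragraph. For the geometry's own level the calculation gives a reaction energy in electronic energy between the minima at the two ends of the path at B3LYP-D3(BJ)/def2-SVP in the gas phase that comes to 33.9 kcal/mol. Leaving the dispersion term out, it gives a reaction energy in electronic energy between the minima at the two ends of the path at B3LYP/def2-SVP//B3LYP-D3(BJ)/def2-SVP in the gas phase that comes to 33.6 kcal/mol. Next in the series the calculation gives a reaction energy in electronic energy between the minima at the two ends of the path at M06-2X/def2-TZVP//B3LYP-D3(BJ)/def2-SVP in the gas phase that comes to 26.8 kcal/mol. The remaining single point gives a reaction energy in electronic energy between the minima at the two ends of the path at ωB97M-V/def2-TZVP//B3LYP-D3(BJ)/def2-SVP in the gas phase that comes to 27.7 kcal/mol.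

Now the shifts in the barrier, same order of levels. On the dispersion question, the calculation says that at B3LYP-D3(BJ)/def2-SVP, in electronic energy, the D3(BJ) dispersion term moves the barrier, counted from the minimum at the reactant end of the path, by 0.2 kcal/mol, which counts as about the same. For the next level, the calculation finds that going from B3LYP-D3(BJ)/def2-SVP to M06-2X/def2-TZVP//B3LYP-D3(BJ)/def2-SVP, in electronic energy in the gas phase, lowers the barrier, counted from the minimum at the reactant end of the path, by 1.1 kcal/mol. For the final one, it finds that going from B3LYP-D3(BJ)/def2-SVP to ωB97M-V/def2-TZVP//B3LYP-D3(BJ)/def2-SVP, in electronic energy in the gas phase, lowers the barrier, counted from the minimum at the reactant end of the path, by 1.7 kcal/mol.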